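I like to start with what hangs on the atoms that react, so here is the step as drawn: `Fc1c(F)c(F)c([C:4]([CH:3]=[C:8]=[O:1])=[O:6])c(F)c1F.C[C:10](C(F)(F)F)=[O:2]>>C[C@:10]1(C(F)(F)F)[O:6][C:4](c2c(F)c(F)c(F)c(F)c2F)=[CH:3][C:8](=[O:1])[O:2]1`.

As drawn, from left to right, this step is a [4+2] cycloaddition of an alpha-oxoketene with a carbonyl compound to a 1,3-dioxin-4-one.

One partner is `[O:1]=[C:8]=[CH:3][C:4](=[O:6])c1c(F)c(F)c(F)c(F)c1F`. Its reacting chain runs O6, C4, C3, C8, O1. C4 is a ketone carbon, and it carries a pentafluorophenyl group, a benzene ring with fluorine on all five free positions. C3 sits between C4 and C8 and carries one hydrogen. C8 is the ketene carbon, with O1 on it and no further substituent. The other partner is `C[C:10](=[O:2])C(F)(F)F`, trifluoroacetone. Its carbonyl carbon C10 bears a methyl group and a trifluoromethyl group, and O2 is its carbonyl oxygen. So the fluorinated groups stand on C4 and on C10, and C3 and C8 have none.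

Now the bookkeeping, read from the two ends of the arrow. The product is `C[C@@:10]1(C(F)(F)F)[O:2][C:8](=[O:1])[CH:3]=[C:4](c2c(F)c(F)c(F)c(F)c2F)[O:6]1`. O6-C10 forms, joining the ketone oxygen of the first partner to the carbonyl carbon of the second. C8-O2 forms, joining the ketene carbon to the oxygen of the second partner. C10-O2 drops to a single bond, and O6-C4 drops to a single bond. C3-C8 drops to a single bond too, and C4-C3 rises to a double bond. No atom leaves: everything in the two partners ends up in the one product, and C3 keeps its hydrogen.

The ring of the product has six atoms, in the order C10, O6, C4, C3, C8, O2. C4 now carries the pentafluorophenyl group on a ring double bond, and C8 is drawn as a ring carbonyl carbon with O1 on it. C10 sits between the two ring oxygens and still holds its methyl and trifluoromethyl groups. With four different groups on it, C10 is a stereocentre, and the product is drawn as one of its two mirror forms.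

At B3LYP-D3(BJ)/def2-SVP in the gas phase: electronic energies, counted from the complex of the two partners; a bond's progress is the share made of its change in Wiberg bond order between the path's two ends. The step has a barrier of 6.3 kcal/mol and a reaction energy of -21.4 kcal/mol. The saddle point in numbers: O6-C10 2.04 Å (bond order 0.24) and C8-O2 2.01 Å (bond order 0.25). On the mean the two forming bonds have come 25% of their way at the saddle point; the 91 steps of its class computed alike show a median of 24%, eight of ten between 21% and 31%: this step lies inside that span. Halved at the median of their reaction energies, -23.1 kcal/mol, these steps show a median of 23% at the saddle points of the more downhill half and of 27% in the other half: in this class the bonds have come less far at the saddle points of the more downhill steps; this step is of the less downhill half. The 116 classes computed alike, cut in three by their median reaction energies: in the most downhill third (-107.7 kcal/mol to -31.9 kcal/mol) the classes' saddle points lie at a median of 27%, in the middle third at 40%, in the third at the uphill end (-6.0 kcal/mol to +37.8 kcal/mol) at 51%; this step's class, at -23.1 kcal/mol, is of the middle third; for related steps textbooks know this direction, the more downhill the earlier the saddle point, as the Hammond postulate. A next step of this step's class has 7 points to allow for around the class's median: eight of ten or more of its steps keep within that; less far the more downhill that next step is.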